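Notes to self, the step as drawn: `n1c(oc2c(c[c:3](cc21)[Cl:1])OC)N1CCN(CC1)C.[c:8]1([O-:4])ccc(F)cc1>>c1cc(cc[c:8]1[O:4][c:3]1cc2c(c(OC)c1)oc(n2)N1CCN(CC1)C)F.[Cl-:1]`. On the substrate, C3 carries Cl1 and has a ring carbon bearing hydrogen on each side. The methoxy group and the ring-fusion carbon bonded to nitrogen each stand one ring atom beyond those two neighbours. The methylpiperazine ring is attached to the fused five-membered ring. On the 4-fluorophenoxide, O4 carries the negative charge and sits on C8, with fluorine on the ring carbon opposite. Comparing the two sides, C3-O4 is a new bond, C3-Cl1 is lost, and chloride stands alone in the products.

As drawn, the step is an attack by an anionic nucleophile at an aromatic carbon that bears a halogen.

Open questions for later me: how high is the saddle point? Is that one number or several, and what separates them? Which kind of energy, and counted from where?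

Convention for these notes: the scale is gas-phase electronic energy, from the separate molecules, if nothing else is said. Both energies and geometries rest on OrbMol v2, a neural network potential. On this convention, the computation yields a barrier of 14.2 kcal/mol above the separated molecules, in electronic energy. The path was followed from a single initial conformer.

Now keep the zero and change the kind of energy. The treatment of low modes after Grimme gives each vibration an entropy between that of a harmonic oscillator and that of a free rotor, nearer the rotor the softer the vibration, while zero-point energy and enthalpy stay harmonic. In free energy (low modes after Grimme, at 298 K and 1 atm), the barrier counted from the separated molecules stands 14.0 kcal/mol higher than in electronic energy. The saddle point then sits at a barrier of 28.2 kcal/mol above the isolated molecules, in free energy.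

Where else can the count begin, with two partners in play? Counting from the complex of both partners instead of the separate molecules puts 16.9 kcal/mol on the electronic barrier. That second count comes to a barrier of 31.1 kcal/mol above the complex of the two partners, in electronic energy. Its free-energy counterpart is a barrier of 30.9 kcal/mol above the complex of both partners, in free energy.

The step has a -18.5 kcal/mol reaction energy between the two end minima, with the products together as one complex (a count from the complex of the reactants, not from the separated molecules), in electronic energy. The potential stands in for ωB97M-V with def2-TZVPD. To agree with DFT on like steps, the energy of the saddle point was lowered by three tenths of a kcal/mol.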